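Which bonds change in the step `C/[N:3]=[CH:9]/[CH:6]=[CH:1]\[O:2][C:4](=O)c1cccnc1>>C[N:3](/[CH:9]=[CH:6]\[CH:1]=[O:2])[C:4](=O)c1cccnc1`, and what stands at the reacting atoms on each side?

N3-C4 has to be made and O2-C4 has to be broken. As drawn, from left to right, this step is a 1,5-shift of an acyl group from oxygen to nitrogen.

The reactant `C/[N:3]=[CH:9]/[CH:6]=[CH:1]\[O:2][C:4](=O)c1cccnc1` is an open chain of five atoms, running from N3 through C9, C6 and C1 to O2, with an imine at one end and an enol ester at the other. N3 carries a methyl group and a double bond to C9. C9, C6 and C1 each carry one hydrogen. O2 links C1 to the acyl carbon C4, which bears a carbonyl oxygen and a pyridine ring; one ring carbon stands between the point of attachment and the ring nitrogen.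

The product `C[N:3](/[CH:9]=[CH:6]\[CH:1]=[O:2])[C:4](=O)c1cccnc1` is an amide at one end of the chain and an aldehyde at the other. C4 passes from O2 to N3, and N3 has three carbon partners: the methyl carbon, C9 and C4. O2 has C1 as its one partner. C1-O2 rises to a double bond, and C1 is the aldehyde carbon. C9-C6 rises to a double bond. N3-C9 drops to a single bond, and C6-C1 drops to a single bond.

By reaction energy is meant the difference between the reactant and the product, each at its lowest located minimum; both levels are run on one set of geometries, from B3LYP-D3(BJ)/def2-SVP; the energies are electronic, in the gas phase. This step's reaction energy is -6.2 kcal/mol at B3LYP-D3(BJ)/def2-SVP and -3.2 kcal/mol at ωB97M-V/def2-TZVP: the reaction energy shifts by +3.0 kcal/mol. In this class, with 156 steps counted, the median shift is +2.6 kcal/mol, with eight of ten between +0.7 kcal/mol and +3.4 kcal/mol; among those counted, this step lies inside that span. As to a further step of the class, add 2.6 kcal/mol to the value at B3LYP-D3(BJ)/def2-SVP, and the result estimates that step's reaction energy at ωB97M-V/def2-TZVP, allowing 1.9 kcal/mol (how far that span reaches from its median); the margin tells how well the one level can stand in for the other in this class, not how accurate either is. This step by the rule: -6.2 kcal/mol plus 2.6 kcal/mol comes to -3.6 kcal/mol; the calculation at ωB97M-V/def2-TZVP has -3.2 kcal/mol, 0.4 kcal/mol away, inside the margin.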